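`C1COC(/[CH:7]=[S+:4]/[O-:2])O1.FC(F)(F)[C:8]#[CH:6]`

Notes for later, from the drawn structures. C7 carries one hydrogen and the ring carbon of a cyclic acetal. That ring carbon sits between two oxygens, and the acetal ring has five members. C7 is double-bonded to S4, which holds the formal plus charge; O2 sits on S4 and holds the formal minus charge. On the other partner, C6 carries a hydrogen and C8 carries the trifluoromethyl group. These two carbons are joined by a triple bond. As drawn, the reaction is `C1COC(/[CH:7]=[S+:4]/[O-:2])O1.FC(F)(F)[C:8]#[CH:6]>>FC(F)(F)[C:8]1=[CH:6][C@H:7](C2OCCO2)[S:4][O:2]1`. As drawn, from left to right, this step is a 1,3-dipolar cycloaddition of a sulfine (a thiocarbonyl oxide) to an alkyne.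

Reading across the arrow, two bonds form: C7-C6 and O2-C8. C7-S4 drops to a single bond. C6-C8 is drawn triple on the left and double on the right. C7, S4 and O2 make a chain of three atoms, with sulfur in the middle. C6 binds the carbon end of that chain and C8 the oxygen end, which places the trifluoromethyl group on the carbon next to O2 in the drawn product. The drawn product has a new ring of five members, with sulfur and oxygen as neighbours. C7 keeps the acetal group and its hydrogen, and C6 keeps its hydrogen. The formal charges are gone from the drawn product.

Conventions next. What follows is electronic energy at B3LYP-D3(BJ)/def2-SVP in the gas phase wherever nothing else is named, with each barrier counted from the complex of the two partners. The bond orders are of Wiberg's kind, in the IAO basis.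

The two pairs to watch are C7 with C6 and O2 with C8. 1% into the stretch of the path in which the bonds change, the electronic energy at B3LYP-D3(BJ)/def2-SVP in the gas phase stands at 6.0 kcal/mol above the complex of the two partners; C7-C6 is 2.62 Å long (bond order 0.06), O2-C8 is 2.52 Å long (0.06).

Where does the transition state lie? The transition state lies at 38% of the stretch of the path in which the bonds change. Judged by how far the bond changes have come, the transition state is early.

How high is the saddle point? The calculation gives a barrier of 13.8 kcal/mol in electronic energy above the complex of the two partners at B3LYP-D3(BJ)/def2-SVP in the gas phase. Beside it stands a barrier of 21.2 kcal/mol in electronic energy above the complex of the two partners at ωB97M-V/def2-TZVP//B3LYP-D3(BJ)/def2-SVP in the gas phase.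

Do the two new bonds change together or one after the other? C7-C6 is half changed at 48% of the stretch of the path in which the bonds change. O2-C8 is half changed at 57% of that stretch.

In how many stages does the path run? The path runs in one stage.

Now C7 and C6 again, and O2 and C8. 96% into the stretch of the path in which the bonds change, the electronic energy at B3LYP-D3(BJ)/def2-SVP in the gas phase stands at 41.6 kcal/mol below the complex of the two partners; C7-C6 is 1.60 Å long (bond order 0.97), O2-C8 is 1.47 Å long (0.98). The point at 96% of that stretch is not the path's end: its energy stands 24.2 kcal/mol above the minimum at the product end of the path. The step has a reaction energy in electronic energy between the minima at the two ends of the path at B3LYP-D3(BJ)/def2-SVP in the gas phase that comes to -65.8 kcal/mol. Oxidised sulfur needs a larger basis than def2-SVP. This step's reaction energy is better taken from ωB97M-V/def2-TZVP, which on the same geometries gives -56.6 kcal/mol.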